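`CO[c:3]1[cH:4][cH:7]c(=O)o[cH:9]1.c1csc([C:6]#[CH:2])c1>>CO[C:3]1=[CH:4][C@H:7]2C(=O)O[C@@H:9]1[C:6](c1cccs1)=[CH:2]2`

`CO[c:3]1[cH:4][cH:7]c(=O)o[cH:9]1.CO[C:6]#[CH:2]>>CO[C:3]1=[CH:4][C@H:7]2C(=O)O[C@@H:9]1[C:6](OC)=[CH:2]2`

Read from left to right, both reactions drawn here are of one class: each is a Diels-Alder reaction of a 2-pyrone with an alkyne.

The 2-thienyl member and the methoxy member share one diene partner, a pyrone: a six-membered unsaturated lactone with one methoxy group on its ring. That methoxy group stands on C3. The ends of the diene are C7, bonded to the carbonyl carbon, and C9, bonded to the ring oxygen. Each alkyne partner has a terminal carbon, C2, which bears hydrogen, and an inner carbon, C6.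

In both members, two bonds form: C7-C2 and C9-C6. No bond breaks, as drawn. C7-C4 and C3-C9 each drop to a single bond, C4-C3 rises to a double bond, and C2-C6 goes from a triple bond to a double bond.

The one group that is changed sits on C6, directly on an atom of a forming bond. The 2-thienyl member carries there a thiophene ring, attached through the ring carbon next to sulfur. The methoxy member carries a methoxy group, attached through its oxygen.

Each product is a bicyclic lactone with bridgeheads C7 and C9. Three bridges join them: the lactone unit of carbonyl carbon and ring oxygen, the C4-C3 double bond with its methoxy group on C3, and the C2-C6 double bond with the varied group on C6.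

Both members' barriers are counted from the separated molecules; one set of geometries, from B3LYP-D3(BJ)/def2-SVP, serves both levels; no lower barrier is named where the two lie within 1.0 kcal/mol; the barriers are given in electronic energy, in the gas phase.

At B3LYP-D3(BJ)/def2-SVP, the 2-thienyl member has a barrier of 17.6 kcal/mol and the methoxy member one of 15.7 kcal/mol; the gap is 1.9 kcal/mol, and the lower barrier is the methoxy member's.

At B3LYP-D3(BJ)/def2-TZVP the calculation gives 21.1 kcal/mol for the 2-thienyl member and 19.2 kcal/mol for the methoxy member; between the two lies a gap of 1.9 kcal/mol, the methoxy member being the lower.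

With the change of level the 2-thienyl member's barrier moves by +3.5 kcal/mol and the methoxy member's by +3.5 kcal/mol: taken as the methoxy member's barrier less the 2-thienyl member's, the gap is -1.9 kcal/mol before the change and after, the same to the tenth.

Over 533 counted pairs, made of 315 reactions of this class, by size, the median move is 3.7 kcal/mol for a barrier and 0.5 kcal/mol for a gap, and eight gaps of ten move by 1.0 kcal/mol or less; where the gap is called at B3LYP-D3(BJ)/def2-SVP, in 344 pairs, the order holds at B3LYP-D3(BJ)/def2-TZVP in 296, turns in none and is too close to call in 48; this pair is one of those counted.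

If a further pair of this class is in question, the estimate of the gap at B3LYP-D3(BJ)/def2-TZVP is the gap at B3LYP-D3(BJ)/def2-SVP, to within 1.0 kcal/mol in eight cases of ten; a barrier by itself moves by 3.7 kcal/mol in the median, at least twice as far as a gap (0.5 kcal/mol); none of these numbers says how accurate either level is.

Worked on this pair: a move of 0.0 kcal/mol, within the allowance of 1.0 kcal/mol; the pair's order holds: the methoxy member has the lower barrier at B3LYP-D3(BJ)/def2-SVP and at B3LYP-D3(BJ)/def2-TZVP.

How often such an estimate holds was counted on some computed cases of the class; for further cases it may hold less often.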